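`CC(C)(O)[CH:7]=O.O[CH:5]=[CH2:1]`

Reading the drawing: C7 is an aldehyde carbon, with its oxygen double-bonded, H7 on it, and next door a carbon that bears a hydroxyl group and two methyl groups; the partner is an enol, with a hydroxyl group and one hydrogen on C5 and a methylene end at C1: `CC(C)(O)[CH:7]=O.O[CH:5]=[CH2:1]>>CC(C)(O)[C:7](=O)[CH:5](O)[CH3:1]`. The steps classed with this one are steps that start from two molecules, taken from a public data set and computed anew; they share one pattern of bonds with it: a carbon-carbon bond forms, a carbon-hydrogen bond forms, a carbon-hydrogen bond breaks and a carbon-carbon double bond becomes a single bond. In the steps of one class the same bonds change and the same ones share an atom; the members have at most 10 non-hydrogen atoms. Here the aldehyde gives up its own hydrogen: C7-H7 breaks. H7 lands on C1, the methylene end of the enol, where C1-H7 forms. C7 bonds to C5, the enol carbon that carries the hydroxyl group, and C5-C7 is the new carbon-carbon bond. C5-C1 drops to a single bond. At the saddle point the reacting atoms C1, H7, C7 and C5 form a ring of four atoms. The product is a ketone: C7 now bears the carbonyl oxygen, the carbon with the two methyl groups, and C5. C5 is now a saturated carbon bearing a hydroxyl group, one hydrogen, C7 and C1, and C1 is a methyl group, with the former H7 as its third hydrogen. The carbonyl at C7 now has a hydroxyl-bearing carbon on each side. Counted from the separated molecules: electronic energies, gas phase, geometries from B3LYP-D3(BJ)/def2-SVP throughout. At B3LYP/def2-SVP this step's barrier is 51.3 kcal/mol, at B3LYP-D3(BJ)/def2-SVP 45.0 kcal/mol: a move by -6.3 kcal/mol. The 86 steps of its class computed alike show -5.7 kcal/mol in the median for that change, eight of ten between -7.4 kcal/mol and -4.2 kcal/mol: this step lies inside that span. The barrier at B3LYP-D3(BJ)/def2-SVP of a next step computed alike is estimated by its barrier at B3LYP/def2-SVP with the class's median added, give or take 1.7 kcal/mol: in the class itself that held for eight of ten or more of the steps. This step's own barriers, 51.3 kcal/mol at B3LYP/def2-SVP and 45.0 kcal/mol at B3LYP-D3(BJ)/def2-SVP, differ by 6.3 kcal/mol; the class's median added gives a sum of 45.6 kcal/mol, 0.6 kcal/mol away: within the allowance. This step is one of the 86 steps counted.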